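Take the drawing in front of you, `O=[C:4]=[CH:7]/[CH:5]=[C:8](/C1CCCC1)[CH:9]=[CH2:3]>>O=[C:4]1[CH2:3][CH:9]=[C:8](C2CCCC2)[CH:5]=[CH:7]1`, and read the groups at the two atoms that become bonded. C4 is the central carbon of a ketene: it has a double bond to oxygen, a double bond to C7, and no hydrogen. C3 is the methylene end of a vinyl group, double-bonded to C9, and that vinyl group stands on C8. As drawn, from left to right, this step is a six-electron ring closure of a dienylketene to a cyclohexa-2,4-dienone.

What else sits on the chain? C8 also bears a cyclopentyl group, and C5, C7 and C9 carry one hydrogen each. Now the right-hand side: what is this molecule? It is a six-membered carbon ring, and its atoms are, in sequence, C4, C3, C9, C8, C5 and C7. C4 is now a ring carbonyl carbon, and C3 is a ring methylene. Which bond is new? C4-C3 forms. Is any bond gone? None of the drawn connections is lost. What happens to the double bonds, then? C4-C7 drops to a single bond, C5-C8 drops to a single bond, and C9-C3 drops to a single bond. C7-C5 rises to a double bond, and C8-C9 rises to a double bond.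

Each reaction energy is taken between the reactant and the product, each at its lowest located minimum; the energies are electronic, in the gas phase; one set of geometries, optimised at B3LYP-D3(BJ)/def2-SVP, serves both levels. At B3LYP-D3(BJ)/def2-SVP this step's reaction energy is -27.8 kcal/mol; at B3LYP-D3(BJ)/def2-TZVP it is -25.3 kcal/mol; that is a shift of +2.5 kcal/mol. For this class (127 counted steps), the shift has a median of +3.3 kcal/mol, eight of ten from +2.5 kcal/mol to +4.2 kcal/mol; this step, one of those counted, lies at the lower end of that span. On a further step of the class, add 3.3 kcal/mol to its reaction energy at B3LYP-D3(BJ)/def2-SVP to estimate the one at B3LYP-D3(BJ)/def2-TZVP, with a margin of 0.9 kcal/mol, as far as that span reaches from the median; the margin tells how well the one level can stand in for the other in this class, not how accurate either is. Worked on this step, -27.8 kcal/mol plus 3.3 kcal/mol makes -24.5 kcal/mol; at B3LYP-D3(BJ)/def2-TZVP the calculation gives -25.3 kcal/mol; the difference, 0.8 kcal/mol, is inside the margin.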